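The forecaster saw two drawn molecules, the product, the list of bonds that change, and the name of the method. It saw no geometry, no energy and no bond order. What follows is what it made of that, and then what the calculation holds.

Which molecules meet? In the naming used from here on, partner A is `[O-:2][N+:1]#[C:5]c1ccc(F)cc1`, which bears N1, O2 and C5, and partner B is `[CH2:6]=[C:3](Cl)C=O`, which bears C3 and C6. The product `O=C[C@@:3]1(Cl)[CH2:6][C:5](c2ccc(F)cc2)=[N:1][O:2]1` contains a ring of five atoms, drawn with a carbon-nitrogen double bond. Two bonds form: C5-C6 closes between the carbon end of partner A and the methylene end of partner B. O2-C3 closes at the carbon that bears both the chlorine and the aldehyde group. The triple bond C5-N1 drops to a double bond, and C6-C3 drops to a single bond.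

How did the forecaster reach its lengths? The forecaster reasoned that the methylene carbon would be the more open end of the alkene toward the carbon of the dipole. It thought that the carbon carrying chlorine and the aldehyde group should be slower to bond to oxygen. The carbon-oxygen distance was therefore expected to be the longer of the two at the saddle point.

How did it reach its barrier? The forecaster argued that additions of this kind to an alkene bearing an aldehyde group should cost little. It expected the chlorine and the new fully substituted carbon to add something to that. It also assumed that counting from the complex of the two partners would add the binding of that complex to the climb.

How did it place the saddle point? The forecaster judged that both new bonds would still be long and the dipole only mildly bent. It reasoned that a reaction making two strong single bonds should release much energy, and that the saddle point should therefore lie near the reactants.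

Now the geometry. In the optimised saddle point the reacting atoms form a ring of five atoms, with the aldehyde carbonyl group s-cis to the reacting C6-C3 double bond. The carbon-carbon contact is found with C5-C6 at 2.13 Å at the transition state. The forecast of 2.20 Å for C5-C6 is 0.07 Å longer than the calculated value and counts as a hit.

The second contact comes out with O2-C3 at 2.47 Å. On this distance, the forecast of 2.45 Å for O2-C3 is 0.02 Å shorter than the calculated value and counts as a hit.

How far have the bonds come? A word on terms is needed: by bond order is meant the Wiberg bond order in the IAO basis, by charge the IAO charge, at B3LYP-D3(BJ)/def2-SVP. By that measure C5-C6 has covered 34% of the way to its product bond order at the transition state, while O2-C3 has covered 15% of the way to its product bond order. As to where the saddle point lies on the path, the blind forecast that the transition state would be early holds: this is an early transition state.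

What does the climb cost? The convention comes in at this point: the level is ωB97M-V/def2-TZVP//B3LYP-D3(BJ)/def2-SVP in the gas phase and the energies are given in electronic energy, unless something else is named; a barrier is counted from the complex of the two partners. The calculation also holds a barrier of 4.9 kcal/mol in electronic energy above the separated molecules at B3LYP-D3(BJ)/def2-SVP in the gas phase. The path then ends with a -46.5 kcal/mol reaction energy in electronic energy between the minima at the two ends of the path at ωB97M-V/def2-TZVP//B3LYP-D3(BJ)/def2-SVP in the gas phase. The climb itself is computed as a barrier of 15.2 kcal/mol in electronic energy above the complex of the two partners at ωB97M-V/def2-TZVP//B3LYP-D3(BJ)/def2-SVP in the gas phase. For the energy of activation, the blind forecast of 13.0 kcal/mol for the barrier in electronic energy above the complex of the two partners at ωB97M-V/def2-TZVP//B3LYP-D3(BJ)/def2-SVP in the gas phase lies 2.2 kcal/mol under the calculated value.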